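Student: If a paper quotes one barrier for this rearrangement, how much does that number depend on the level named beside it?

Begin with the bonds. In `COC(OC)[C@H:7]([CH:8]=[CH2:6])[O:1][C:4](C)=[CH2:3]` the bond C3-C6 forms, joining the two methylene ends, and the bond O1-C7 breaks. The remaining bonds of the chain between these atoms trade places. C4-O1 rises to a double bond, and so the ether oxygen of the reactant ends as the oxygen of a ketone. C7-C8 rises to a double bond as well. C3-C4 drops to a single bond, and C8-C6 drops to a single bond. The dimethoxymethyl group on C7 and the methyl group on C4 are carried along unchanged, and the product is `COC(OC)/[CH:7]=[CH:8]/[CH2:6][CH2:3][C:4](C)=[O:1]`.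

At the saddle point the reacting atoms O1, C4, C3, C6, C8 and C7 form a ring of six atoms, and its shape is a chair. That saddle point and the minima on both sides of it were optimised once only. All other levels are single points on those same structures. Before any energy is named we need a convention: the level is B3LYP-D3(BJ)/def2-SVP in the gas phase and the energies are given in electronic energy, unless something else is named; a barrier is counted from the reactant at its lowest located minimum.

Now your question splits into parts. How high is the barrier at the level that found the geometries? What do the other levels make of it on these structures? By how much does each stand apart from the geometry's own level?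

For the barriers, on the geometries optimised at B3LYP-D3(BJ)/def2-SVP, the saddle point's and those of the minima on both sides, the barrier in electronic energy above the reactant at its lowest located minimum in the gas phase comes to 26.1 kcal/mol at B3LYP-D3(BJ)/def2-SVP, 30.7 kcal/mol at M06-2X/6-311+G(d,p), 28.7 kcal/mol at PBE0-D3(BJ)/def2-SVP and 29.8 kcal/mol at ωB97X-D/6-311+G(d,p).

The reaction energies deserve a paragraph of their own. The geometry's own level yields a reaction energy in electronic energy between the separate, relaxed molecules of the two sides at B3LYP-D3(BJ)/def2-SVP in the gas phase that comes to -19.0 kcal/mol. Next in the list we have a reaction energy in electronic energy between the separate, relaxed molecules of the two sides at M06-2X/6-311+G(d,p)//B3LYP-D3(BJ)/def2-SVP in the gas phase that comes to -19.0 kcal/mol. Then comes a reaction energy in electronic energy between the separate, relaxed molecules of the two sides at PBE0-D3(BJ)/def2-SVP//B3LYP-D3(BJ)/def2-SVP in the gas phase that comes to -20.4 kcal/mol. The list closes with a reaction energy in electronic energy between the separate, relaxed molecules of the two sides at ωB97X-D/6-311+G(d,p)//B3LYP-D3(BJ)/def2-SVP in the gas phase that comes to -22.9 kcal/mol.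

That leaves the shifts of the barrier, taken in the same order of levels. Going from B3LYP-D3(BJ)/def2-SVP to M06-2X/6-311+G(d,p)//B3LYP-D3(BJ)/def2-SVP, in electronic energy in the gas phase, raises the barrier, counted from the reactant at its lowest located minimum, by 4.6 kcal/mol. Going from B3LYP-D3(BJ)/def2-SVP to PBE0-D3(BJ)/def2-SVP//B3LYP-D3(BJ)/def2-SVP, in electronic energy in the gas phase, raises the barrier, counted from the reactant at its lowest located minimum, by 2.6 kcal/mol. Going from B3LYP-D3(BJ)/def2-SVP to ωB97X-D/6-311+G(d,p)//B3LYP-D3(BJ)/def2-SVP, in electronic energy in the gas phase, raises the barrier, counted from the reactant at its lowest located minimum, by 3.7 kcal/mol.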